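Which bonds change when `[CH2:2]=[C:5]([O:7][CH2:1]/[CH:4]=[CH:3]/Cl)O[Si](C)(C)C` rearranges, and how do the chair and boat paths compare?

Start with the drawing, and take the atoms one at a time. C2 is a methylene end, double-bonded to C5. C5 carries the trimethylsilyloxy group and is also joined to O7. O7 is joined to the methylene carbon C1, and C1 is joined to C4. C4 is double-bonded to C3, and C3 bears the chlorine. Read along that chain and you have six atoms, C2, C5, O7, C1, C4 and C3, with a double bond at each end.

Now look at what the rearrangement must do to that chain. C2-C3 forms and O7-C1 breaks. C5-O7 rises to a double bond, and C1-C4 rises to a double bond as well. C2-C5 drops to a single bond, and C4-C3 drops to a single bond. In the product, C3 carries hydrogen, chlorine, C2 and C4, four different groups, and that makes it a stereocentre.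

Here is the fork. Both paths make and break the same bonds, and at each transition state the reacting atoms form a ring of six atoms. The paths go by two names, chair and boat. Written with labels, the chair path is `C[Si](C)(C)O[C:5](=[CH2:2])[O:7][CH2:1]/[CH:4]=[CH:3]/Cl>>C[Si](C)(C)O[C:5]([CH2:2][C@@H:3](Cl)[CH:4]=[CH2:1])=[O:7]`, and the boat path is `C[Si](C)(C)O[C:5](=[CH2:2])[O:7][CH2:1]/[CH:4]=[CH:3]/Cl>>C[Si](C)(C)O[C:5]([CH2:2][C@H:3](Cl)[CH:4]=[CH2:1])=[O:7]`. The chair path ends in `[CH2:1]=[CH:4][C@H:3](Cl)[CH2:2][C:5](=[O:7])O[Si](C)(C)C` and the boat path in `[CH2:1]=[CH:4][C@@H:3](Cl)[CH2:2][C:5](=[O:7])O[Si](C)(C)C`, two structures drawn with opposite configuration at C3. These are mirror images, and the hand drawn is arbitrary: the reactant is achiral, so each path gives both equally. What do the reacting atoms look like at each transition state, and what barrier does each path have?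

Take the chair path. Its optimised saddle point has lengths of 2.43 Å for C2-C3 and 1.88 Å for O7-C1 at the chair transition state. Next come bond orders: the bond orders are of Wiberg's kind, in the IAO basis, at B3LYP-D3(BJ)/def2-SVP. In those terms, on average the two forming and breaking bonds stand at 38% of their change in bond order at the chair transition state.

The boat path involves the same six reacting atoms. Its saddle point has lengths of 2.51 Å for C2-C3 and 1.91 Å for O7-C1 at the boat transition state. In the same terms, on average the two forming and breaking bonds stand at 39% of their change in bond order.

Now the energies. Barriers are counted from the reactant at its lowest located minimum; unless something else is named they are given in electronic energy, in the gas phase, at ωB97M-V/def2-TZVP//B3LYP-D3(BJ)/def2-SVP. How high are the two barriers from that shared starting point? Going from the boat path to the chair path lowers the barrier in electronic energy above the reactant at its lowest located minimum at ωB97M-V/def2-TZVP//B3LYP-D3(BJ)/def2-SVP in the gas phase by 2.6 kcal/mol, from 28.4 kcal/mol to 25.8 kcal/mol. Of the two, the chair path is favoured over the boat path, of the paths computed. The method used for the geometries offers a second view of the pair, where the barrier in electronic energy above the reactant at its lowest located minimum at B3LYP-D3(BJ)/def2-SVP in the gas phase on the chair path, 20.9 kcal/mol, is lower than that on the boat path, 22.7 kcal/mol. Turning to the two products, the reaction energy in electronic energy between the separate, relaxed molecules of the two sides at ωB97M-V/def2-TZVP//B3LYP-D3(BJ)/def2-SVP in the gas phase on the boat path, -34.4 kcal/mol, and that on the chair path, -34.9 kcal/mol, are about the same. The small gap between these enantiomers can only come from the conformers computed.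

What sets the two transition states apart? Take one question at a time. How far have the forming and breaking bonds come overall? Comparing the pair, the mean share of their change in bond order that the two forming and breaking bonds have made at the boat transition state, 39%, and that at the chair transition state, 38%, are about the same. Where does each transition state stand along its path? In the calculation, the transition state is early in both paths. Which of the two bonds has come further on each path? O7-C1 is further along than C2-C3 at the chair transition state, and at the boat transition state, O7-C1 is further along than C2-C3. How evenly do the two bonds keep pace? The synchronicity at the boat transition state, 0.64, is smaller than that at the chair transition state, 0.70. And what about the new bond itself? C2-C3 at the chair transition state, 2.43 Å, is shorter than that bond at the boat transition state, 2.51 Å.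

Does the C2-C3 distance at the transition state go along with the barrier?

In this pair the lower barrier in electronic energy above the reactant at its lowest located minimum at ωB97M-V/def2-TZVP//B3LYP-D3(BJ)/def2-SVP in the gas phase goes with the shorter C2-C3 distance at the transition state.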